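`[CH:5]#[N+:1][O-:8].CC(C)(Br)[CH:2]=[O:9]`

We begin with the ring of five atoms in which the bonds change, C5, N1, O8, C2 and O9, and we write it out of the step on the board: `[CH:5]#[N+:1][O-:8].CC(C)(Br)[CH:2]=[O:9]>>CC(C)(Br)[C@@H:2]1[O:8][N:1]=[CH:5][O:9]1`. The step drawn here, read from left to right, is a 1,3-dipolar cycloaddition of a nitrile oxide to a carbonyl group. C5 carries one hydrogen and a triple bond to N1, N1 bears the formal plus charge and O8 the formal minus. C2 is the aldehyde carbon, double-bonded to O9 and joined to a carbon that holds bromine and two methyl groups. Two bonds form, C5-O9 and O8-C2, and O9-C2 drops to a single bond. C5-N1 stands as a triple bond on the left of the arrow and as a double bond on the right.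

Now we ask how high this step stands. There is one saddle point, yet which number do we call its barrier? Which kind of energy do we quote, and how far do the other numbers lie from it?

We settle the convention at once: here the level is ωB97M-V/def2-TZVP//B3LYP-D3(BJ)/def2-SVP in the gas phase, energies are told in electronic energy and a barrier is measured from the separated molecules, save where something else is named. In the calculation the step faces a barrier that comes to 13.8 kcal/mol in electronic energy above the separated molecules at ωB97M-V/def2-TZVP//B3LYP-D3(BJ)/def2-SVP in the gas phase.

Let us walk through the kinds of energy, starting from that bare electronic one. With zero-point energy included, the step shows a barrier that comes to 15.5 kcal/mol in electronic energy with zero-point energy above the separated molecules at ωB97M-V/def2-TZVP//B3LYP-D3(BJ)/def2-SVP in the gas phase. Enthalpy comes next, with a barrier that comes to 14.3 kcal/mol in enthalpy above the separated molecules at ωB97M-V/def2-TZVP//B3LYP-D3(BJ)/def2-SVP in the gas phase. In free energy we arrive at a barrier that comes to 26.7 kcal/mol in free energy (harmonic, 1 atm) above the separated molecules at ωB97M-V/def2-TZVP//B3LYP-D3(BJ)/def2-SVP in the gas phase. Going from electronic energy to free energy (harmonic, 1 atm) at B3LYP-D3(BJ)/def2-SVP in the gas phase raises the barrier, counted from the separated molecules, by 12.9 kcal/mol.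

The treatment of low modes after Grimme places the entropy of each vibration between that of a harmonic oscillator and that of a free rotor, nearer the rotor the softer the vibration, and it leaves zero-point energy and enthalpy harmonic. With that treatment the step shows a barrier that comes to 27.1 kcal/mol in free energy (low modes after Grimme, 1 atm) above the separated molecules at ωB97M-V/def2-TZVP//B3LYP-D3(BJ)/def2-SVP in the gas phase.

The standard state is the last choice of this kind. The harmonic treatment now gives a barrier that comes to 24.8 kcal/mol in free energy (harmonic, 1 M) above the separated molecules at ωB97M-V/def2-TZVP//B3LYP-D3(BJ)/def2-SVP in the gas phase. The low modes after Grimme give a barrier that comes to 25.2 kcal/mol in free energy (low modes after Grimme, 1 M) above the separated molecules at ωB97M-V/def2-TZVP//B3LYP-D3(BJ)/def2-SVP in the gas phase.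

Next we keep the geometries and vary the level. Level after level on the same structures (the saddle point and the minima on both sides, from B3LYP-D3(BJ)/def2-SVP), the barrier in electronic energy above the separated molecules in the gas phase reads 11.4 kcal/mol at B3LYP-D3(BJ)/def2-SVP, 14.1 kcal/mol at B3LYP/6-31G(d), 13.6 kcal/mol at B3LYP-D3(BJ)/def2-TZVP, 13.6 kcal/mol at PBE0-D3(BJ)/def2-TZVP and 13.8 kcal/mol at ωB97M-V/def2-TZVP. We take the differences one at a time. With B3LYP-D3(BJ)/def2-SVP as the reference, B3LYP/6-31G(d)//B3LYP-D3(BJ)/def2-SVP gives a barrier, counted from the separated molecules, that is 2.7 kcal/mol higher, in electronic energy in the gas phase. Next, with B3LYP-D3(BJ)/def2-SVP as the reference, B3LYP-D3(BJ)/def2-TZVP//B3LYP-D3(BJ)/def2-SVP gives a barrier, counted from the separated molecules, that is 2.2 kcal/mol higher, in electronic energy in the gas phase. Then, with B3LYP-D3(BJ)/def2-SVP as the reference, PBE0-D3(BJ)/def2-TZVP//B3LYP-D3(BJ)/def2-SVP gives a barrier, counted from the separated molecules, that is 2.2 kcal/mol higher, in electronic energy in the gas phase.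

Last we surround the molecules with a continuum. Going from the gas phase to a conductor-like polarizable continuum model of acetonitrile at B3LYP-D3(BJ)/def2-SVP, in electronic energy, raises the barrier, counted from the separated molecules, by 2.6 kcal/mol. In the same solvent, going from the gas phase to the SMD (solvation model based on density) continuum model of acetonitrile at B3LYP-D3(BJ)/def2-SVP, in electronic energy, raises the barrier, counted from the separated molecules, by 1.8 kcal/mol. Turning to the second solvent, going from the gas phase to a conductor-like polarizable continuum model of toluene at B3LYP-D3(BJ)/def2-SVP, in electronic energy, raises the barrier, counted from the separated molecules, by 1.3 kcal/mol. With its other model, going from the gas phase to the SMD (solvation model based on density) continuum model of toluene at B3LYP-D3(BJ)/def2-SVP, in electronic energy, raises the barrier, counted from the separated molecules, by 1.3 kcal/mol.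

Where does the step lead? The step carries a -26.0 kcal/mol reaction energy in electronic energy between the minima at the two ends of the path at B3LYP-D3(BJ)/def2-SVP in the gas phase. The path ends with a -35.0 kcal/mol reaction energy in electronic energy between the minima at the two ends of the path at ωB97M-V/def2-TZVP//B3LYP-D3(BJ)/def2-SVP in the gas phase.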